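`COc1cccc[c:6]1[O:1][C:4](SC)=[S:9]>>COc1cccc[c:6]1[S:9][C:4](SC)=[O:1]`

`CS[C:4](=[S:9])[O:1][c:6]1ccccc1-c1ccc(F)cc1>>CS[C:4]([S:9][c:6]1ccccc1-c1ccc(F)cc1)=[O:1]`

As drawn, from left to right, either reaction is a 1,3 shift of an aryl group from oxygen to sulfur in O-aryl thiono compounds.

The two reactants differ at one position of the benzene ring: the ring carbon next to C6 carries a methoxy group in the methoxy member and a 4-fluorophenyl group in the 4-fluorophenyl member. This fluorinated ring is joined to the reacting ring by a single carbon-carbon bond, and its fluorine stands on the carbon opposite that junction. The changed group therefore stands on the neighbour of a reacting atom, and none of its own atoms carries a label in the reaction. In each reactant, C6 is the ring carbon bound to O1. O1 links the ring to C4, a thiocarbonyl carbon that is doubly bonded to S9 and also carries a methylthio group. The two reactions share the same bond changes: C6-S9 forms and C6-O1 breaks. O1-C4 rises to a double bond, and C4-S9 drops to a single bond. The methylthio group stays on C4 throughout. Each product is an isomer of its reactant, with the aryl ring now bound through S9 to C4, which has become a carbonyl carbon with O1 as its doubly bonded oxygen. In each product, the methoxy or 4-fluorophenyl group stands on the ring carbon next to C6, as it does in the reactant.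

Both kinds of energy rest on the geometries computed at B3LYP-D3(BJ)/def2-SVP, and the harmonic frequencies are computed there too; a gap is called only where it is larger than 1.0 kcal/mol; the level B3LYP-D3(BJ)/def2-SVP and the gas phase apply to every barrier here; a barrier means, for both members, the height above the reactant at its lowest located minimum; for the free energies every molecule counts as an ideal gas at 1 atm and 298.15 K.

In electronic energy the barrier is 41.5 kcal/mol for the methoxy member and 40.8 kcal/mol for the 4-fluorophenyl member: 0.7 kcal/mol apart, and so too close to call.

In free energy one finds a barrier of 40.6 kcal/mol for the methoxy member and of 39.4 kcal/mol for the 4-fluorophenyl member: the two lie 1.2 kcal/mol apart, and the 4-fluorophenyl member has the lower barrier.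

Going from electronic energy to free energy, the barrier of the methoxy member moves by -0.9 kcal/mol, that of the 4-fluorophenyl member by -1.4 kcal/mol; taken as the 4-fluorophenyl member's barrier less the methoxy member's, the gap is -0.7 kcal/mol in electronic energy and -1.2 kcal/mol in free energy, a move of 0.5 kcal/mol.

Among 160 counted pairs that 145 reactions of the class form, 1.4 kcal/mol is the median size of a barrier's move and 0.3 kcal/mol that of a gap's; eight of ten gaps move by 0.5 kcal/mol or less; the order that is called in electronic energy, in 41 pairs, stands in free energy in 29, is turned round in none and is too close to call in 12; this pair is one of those counted.

For a further pair of this class, what the gap is in electronic energy serves as the estimate in free energy, and eight of ten stay within 0.5 kcal/mol of that; a barrier by itself moves by 1.4 kcal/mol in the median, at least twice as far as a gap (0.3 kcal/mol); what is counted is what the change of the kind of energy does to a pair's gap, not the error of the harmonic treatment.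

Here the gap moves by 0.5 kcal/mol, which is within the allowance of 0.5 kcal/mol; too close to call in electronic energy, the pair's order is called in free energy: the 4-fluorophenyl member has the lower barrier.

How often such an estimate holds was counted on some computed cases of the class; for further cases it may hold less often.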